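The step, as drawn: `[Pd+:2]<-1([CH2:1][CH2:3]c2nc(n(c2CO)Cc2ccc(cc2)/C=N/O)CCCC)<-[P:4](CC[P:5]1(c1ccccc1)c1ccccc1)(c1ccccc1)c1ccccc1>>[PdH+:2]<-1<-2(<-[CH2:1]=[CH:3]1c1nc(n(c1CO)Cc1ccc(/C=N/O)cc1)CCCC)<-[P:4](c1ccccc1)(CC[P:5]2(c1ccccc1)c1ccccc1)c1ccccc1`

Start at the oxime tip, a carbon double-bonded to a nitrogen that carries a hydroxyl. That carbon sits on a benzene ring, and from the opposite corner a methylene leads to a nitrogen of an imidazole ring, five-membered with two nitrogens. This ring has a butyl chain on the carbon between its nitrogens, a hydroxymethyl on the carbon beside the substituted nitrogen, and C3 on its last carbon. C3 holds H3 and C1, and C1, a methylene, is bonded to Pd2, which also carries P4 and P5. OrbMol v2 (a neural network potential) yielded both geometries and energies. The ligands on Pd2 at the start include bis(diphenylphosphino)ethane. The system bears a single positive charge in all, and the counterion was left out. At the start H3 and C3 are held by Pd2 in an agostic contact, which the drawing does not show. What happens here is the loss of a beta hydrogen from a cationic palladium alkyl to the metal. By the drawing, Pd2-H3 forms, and C3-H3 breaks; C3 joins Pd2 as part of the bound alkene. At the start C1 stands across Pd2 from P5, at the end the former H3 from P4, and no rearranged form was calculated.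

Working from a note on the starting form, the drawing and the kind of step, with no number in hand, the forecaster read the start as already a tight side-on complex, with C3-H3 stretched and the bond from Pd2 to H3 partly formed, and judged that little remained to be paid for. The forecaster pictured a shallow slide from a held bond to a hydride with a bound alkene, not a real bond-breaking climb. The rigid bite of the chelating diphosphine meant, in the forecaster's view, that no ligand had to leave and no site had to open. The forecaster reckoned that the hydride paid something for ending opposite P4, both being strong donors, while the single positive charge made the metal eager to take electrons from C3-H3. The electron-rich imidazole ring on C3 was expected to ease the positive character building at C3, lowering the saddle point, and to conjugate with the new double bond, helping the product. Crowding from that ring, its hydroxymethyl neighbour and the phenyl groups on phosphorus was thought to ease a little as C3 flattened, though the forecaster worried that the alkene held less well at its substituted end. The forecaster therefore settled on a shallow barrier, a slightly uphill result and a late saddle point, with Pd2-H3 already near a full hydride length and C3-H3 clearly broken.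

Now the calculation. At the outset C3-H3 is 1.18 Å, at the top 1.70 Å. The guess for C3-H3 in the transition structure, 1.53 Å, came out 0.17 Å too short. Pd2-H3 is 1.60 Å at the top and 1.57 Å at the finish. The guess for Pd2-H3 at the saddle, 1.61 Å, was 0.01 Å too long. Pd2-C3 is 2.34 Å at the outset and 2.27 Å at the top. Pd2-C1 reads 2.14 Å at the top, against 2.03 Å at the outset and 2.26 Å at the finish. At the outset C1-C3 is 1.50 Å, at the top 1.41 Å, at the finish 1.37 Å. At the outset Pd2-P4 is 2.24 Å, at the top 2.32 Å, at the finish 2.36 Å. Pd2-P5 moves from 2.36 Å through 2.29 Å at the top to 2.25 Å.

OrbMol v2 approximates ωB97M-V/def2-TZVPD, and a small network trained at this level on similar steps corrected its electronic energies. Now for the energy profile across those three points. Barriers start from the starting form, in gas-phase electronic energy, except where stated. The search located a saddle point 6.1 kcal/mol above the start in electronic energy. The path was traced from one starting conformer. For the barrier in electronic energy the forecast stood at 4.5 kcal/mol, 1.6 kcal/mol too low. Counted from the start, the final form is 3.3 kcal/mol higher in electronic energy. The guess for the end minus the start in electronic energy, 1.5 kcal/mol, came out 1.8 kcal/mol too low. In one direction, forward or back, the barrier lies near the method's error. Zero-point energy is left out of the electronic energies, and a hydrogen moves in this step. Thermal terms come from the uncorrected potential. The free energy profile gives a free energy barrier of 5.7 kcal/mol at 298 K and one atmosphere (low modes treated after Grimme). In free energy at 298 K, the end minus the start is 2.9 kcal/mol. The remaining steps of the cycle were not calculated.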